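Bonds to make and break, by atom label, in this step: `C1CC1[N+:2](=[CH2:6])[O-:5].CN(C)[C:4]#[N:9]>>CN(C)[C:4]1=[N:9][CH2:6][N:2](C2CC2)[O:5]1`. The step drawn here, read from left to right, is a 1,3-dipolar cycloaddition of a nitrone to a nitrile.

The new bonds are C6-N9 and O5-C4, and each one joins an end of the nitrone to an end of the nitrile. The pairing as drawn puts the nitrone oxygen on the nitrile carbon, and the nitrone carbon on the nitrile nitrogen. C6-N2 drops to a single bond. N9-C4 drops to a double bond. N2-O5 is drawn as a single bond on both sides of the arrow.

Now what sits at the reacting atoms. The nitrone offers the chain C6, N2, O5. C6 is a methylene end: two hydrogens and the double bond to N2. N2 carries the formal plus charge and a cyclopropyl group, a three-membered carbon ring attached through one of its carbons. None of the bonds of that ring is among the bonds that change, and the group stays on N2 throughout. O5 is a terminal oxygen bonded to N2 alone, and it carries the formal minus charge.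

The nitrile offers the pair C4 and N9. C4 carries a dimethylamino group, whose nitrogen has two methyl groups and is bonded to C4. N9 is the terminal nitrogen, with nothing on it beyond the triple bond to C4.

New in the product is a five-membered ring, running O5, C4, N9, C6, N2 and back to O5, and the two formal charges are gone. C4 now bears O5, the dimethylamino group and the double bond to N9, and C6 is a methylene between the two ring nitrogens.

Counted from the separated molecules; in this class two molecules meet at the saddle point; all at B3LYP-D3(BJ)/def2-SVP in the gas phase, the geometries and harmonic frequencies too. Vibrations keep half a quantum each even at absolute zero: the zero-point energy; its change on the way to the saddle point goes into the barrier. In electronic energy 9.4 kcal/mol, with zero-point energy 11.1 kcal/mol: this reaction's correction comes to +1.7 kcal/mol. 49 reactions of the class are counted: their median correction is +1.5 kcal/mol, and four of five run from +1.1 kcal/mol to +1.7 kcal/mol. Among these reactions a correction of +1.5 kcal/mol brought the electronic barrier to the one with zero-point energy, within a margin of 0.4 kcal/mol, in at least four cases in five. 9.4 kcal/mol plus 1.5 kcal/mol makes 10.9 kcal/mol; computed: 11.1 kcal/mol; the gap, 0.2 kcal/mol, lies inside the margin.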